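The question is which bonds change between which atoms in the step `[CH3:7][OH:4].C/[N:6]=[CH:9]/CC1CCCC1>>[CH2:7]=[O:4].C[NH:6][CH2:9]CC1CCCC1`, and what barrier that step has. The alcohol `[CH3:7][OH:4]` is methanol: its carbon C7 carries three hydrogens, H7 among them, and is bonded to O4, which carries H4. The imine `C/[N:6]=[CH:9]/CC1CCCC1` has its double bond between N6 and C9. N6 bears a methyl group and carries no hydrogen. C9 bears one hydrogen and a methylene group, and that methylene group links it to a cyclopentane ring of five carbon atoms. The step drawn here, read from left to right, is an uncatalysed transfer of two hydrogens from an alcohol to an imine. All the molecules on both sides are neutral as drawn. Two bonds break, H7-C7 and O4-H4. Two bonds form, H7-C9 and H4-N6. H7 thus passes from carbon C7 to carbon C9, and H4 passes from oxygen O4 to nitrogen N6. C7-O4 rises to a double bond, and C9-N6 drops to a single bond. The methyl group on N6, the methylene group on C9, the cyclopentane ring and the two other hydrogens on C7 keep their bonds as drawn. The products are formaldehyde `[CH2:7]=[O:4]`, in which C7 now bears two hydrogens and a double bond to O4, and the secondary amine `C[NH:6][CH2:9]CC1CCCC1`, in which N6 now bears the former H4 and C9 now bears the former H7. Counted from the separated molecules: electronic energies, gas phase, geometries from B3LYP-D3(BJ)/def2-SVP throughout. This step's barrier reads 24.9 kcal/mol at B3LYP/def2-SVP and 19.1 kcal/mol at B3LYP-D3(BJ)/def2-SVP, a move by -5.8 kcal/mol. Over 76 steps of the class, computed alike, that change has a median of -6.5 kcal/mol; its middle eight tenths run from -7.9 kcal/mol to -5.5 kcal/mol: this step lies inside that span. The barrier at B3LYP/def2-SVP with the class's median added came within 1.4 kcal/mol of the barrier at B3LYP-D3(BJ)/def2-SVP in eight of ten or more of these steps: allow for as much on a next step of the class. For this step too the sum came within the allowance: 18.4 kcal/mol, 0.7 kcal/mol from its barrier at B3LYP-D3(BJ)/def2-SVP; taken as it is, the barrier at B3LYP/def2-SVP misses that at B3LYP-D3(BJ)/def2-SVP by 5.8 kcal/mol; this step is itself among the 76 steps counted. With the geometries unchanged, a better level, ωB97M-V/def2-TZVP, gives this step a barrier of 29.9 kcal/mol.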